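Let us take this case from the drawings alone, before any number. You have two partners, `C[CH:3]=[C:8]=O` and `C[C:4](N)=[O:9]`. In the ketene, C3 carries a methyl group and one hydrogen, and C8 sits between C3 and an oxygen atom, joined to both by double bonds. In the amide, C4 carries a methyl group and an amino group, and O9 is its carbonyl oxygen. The product is `C[C:4]1(N)[O:9][C:8](=O)[CH:3]1C`.

What has to happen? C4-C3 forms and O9-C8 forms, so a ring of four atoms closes: C4, O9, C8 and C3. C3-C8 drops to a single bond, and C4-O9 drops to a single bond. The second oxygen on C8 stays where it is, outside the ring.

What would you expect from these drawings? A forecaster who saw only the structures reasoned as follows. The forecaster thought that C8 would be the electrophilic site of the ketene. It reasoned that the amino group should push electron density through C4 onto O9, so that O9 would be the nucleophilic end of the amide. The forecaster concluded that O9-C8 would change before C4-C3. It reasoned that the amino group would stabilise positive character at C4 and so should delay the ring closure. The forecaster therefore pictured a path in two stages through a single transition state. The forecaster expected the transition state to be central, with one bond advanced and the other still long. On the height of the climb, the forecaster argued that a polar transition state would get no help from a solvent, that a small ring would have to be built, and that the amide carbon should be a poor electrophile.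

Now walk the path with me. Two conventions to begin with: charges are IAO charges and bond orders are Wiberg bond orders in the IAO basis. And for the energies, barriers are counted from the complex of the two partners; unless something else is named they are given in electronic energy, in the gas phase, at B3LYP-D3(BJ)/def2-SVP.

Where do the four ring atoms stand in the middle of the stretch? Look at both new bonds side by side: at 50% of the stretch of the path in which the bonds change the electronic energy at B3LYP-D3(BJ)/def2-SVP in the gas phase is 29.2 kcal/mol above the complex of the two partners, with C4-C3 at 2.18 Å (bond order 0.45), O9-C8 at 1.48 Å (0.79). Where does the top of the path lie? The calculation says that the transition state lies at 41% of the stretch of the path in which the bonds change, and at the transition state, O9-C8 is further along than C4-C3.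

How high is that top? The calculation gives a 30.0 kcal/mol barrier in electronic energy above the complex of the two partners at B3LYP-D3(BJ)/def2-SVP in the gas phase. Beside it stands a 31.5 kcal/mol barrier in electronic energy above the complex of the two partners at ωB97M-V/def2-TZVP//B3LYP-D3(BJ)/def2-SVP in the gas phase.

Now go on to the product end and look at the same two bonds in the closed ring: at 99% of the stretch of the path in which the bonds change the electronic energy at B3LYP-D3(BJ)/def2-SVP in the gas phase is 7.6 kcal/mol above the complex of the two partners, with C4-C3 at 1.62 Å (bond order 0.89), O9-C8 at 1.38 Å (1.00).

What became of the expectations? On the height: the blind forecast of 31.0 kcal/mol for the barrier in electronic energy above the complex of the two partners at B3LYP-D3(BJ)/def2-SVP in the gas phase came out 1.0 kcal/mol too high, which counts as a hit. On the place of the top: the blind forecast that the transition state would be central holds: judged by how far the bond changes have come, the transition state is central. On the sequence: the forecast that O9-C8 would change before C4-C3 along the path has the numbers leaning in its favour: they put O9-C8 ahead, though not by enough on every measure for a firm call. On the form of the path: the forecast that the path would run in two stages does not hold: the path runs in one stage.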